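`[Rh+2:1]<-1<-2<-3<-4([O:4]C(C)=[O:5])(<-[n:3]5c(c(C#N)c([nH]c5SC[C@@H]5OC5)=O)-c5[cH:6]cco5)<-[cH]5[cH]4[cH-]3[cH]2[cH]51`

Next to Rh1 sits the ring nitrogen N3 of a pyrimidinone that also bears a cyano group, a carbonyl, a sulfur chain ending in an epoxide, and a furan ring: `[Rh+2:1]<-1<-2<-3<-4([O:4]C(C)=[O:5])(<-[n:3]5c(c(C#N)c([nH]c5SC[C@@H]5OC5)=O)-c5[cH:6]cco5)<-[cH]5[cH]4[cH-]3[cH]2[cH]51>>[Rh+2:1]<-1<-2<-3<-4<-5([c:6]6ccoc6-c6c(C#N)c(=O)[nH]c([n:3]61)SC[C@@H]1OC1)(<-[O:4]=C(C)[OH:5])<-[cH]1[cH-]2[cH]3[cH]4[cH]15`. The neural network potential OrbMol v2 yielded both energies and geometries. In the starting complex Rh1 bears cyclopentadienyl and acetate. The acetate holds the metal through O4, O5 is its free carbonyl oxygen, and H6 sits on the furan carbon C6. At the start C6 is within reach of Rh1, a contact that is not drawn. As drawn, Rh1-C6 and H6-O5 form, and C6-H6 breaks. The end form holds acetic acid through O4 and carries a metallacycle that runs from Rh1 through C6 and the furan ring to the pyrimidinone and back at N3. The step is a carbon-hydrogen cleavage at rhodium in which a bound carboxylate takes the hydrogen. The whole is a singly charged cation, computed without a counterion. Opening the carboxylate chelate comes before this step and is not in the barrier.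

The forecaster saw the drawing, the type of step and a note on the start, and no number. It reasoned that the directing nitrogen and the contact with the furan carbon had already paid much of the cost of bringing the bond to the metal, leaving a short concerted proton transfer to the pendant oxygen O5. It judged that the cationic metal acidified the held bond and that the electron-rich furan carbon suited an electrophilic centre, both pointing to a low barrier. Against this it set the electron-poor pyrimidinone, a weak donor through N3, the somewhat strained bite of a metallacycle fused to a furan, and the rotation the acetate needed for O5 to reach H6. For the energy change it weighed a strong rhodium-aryl bond and a neutral acetic acid held through O4 against the costly loss of an ion pairing in the gas phase, with the new chelate compensating, and it settled on a step close to thermoneutral and slightly uphill. It pictured a saddle point fairly late in proton transfer, with the metal-carbon bond almost formed and the proton almost shared.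

What does the calculation give? OrbMol v2 imitates ωB97M-V/def2-TZVPD, and a small network trained at this level on like steps corrected its electronic energies. Zero-point energy is missing from the electronic energies, while a hydrogen moves in this step. Barriers start from the starting minimum, as gas-phase electronic energy. The profile opens with a climb of 8.3 kcal/mol to the saddle point. The barrier is that of a single initial conformer. The guess of 11.0 kcal/mol for the barrier lay 2.7 kcal/mol too high. The same profile gives 21.8 kcal/mol for the reverse step. Counted from the start, the final form is 13.5 kcal/mol lower. The guess for the end minus the start, 2.0 kcal/mol, lay 15.5 kcal/mol too high.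

Where does the transition state lie along the bonds in play? At the transition state Rh1-C6 reads 2.20 Å; it is 2.48 Å in the reactant form and 2.01 Å in the product form. The guess for Rh1-C6 in the transition structure, 2.19 Å, lay 0.01 Å too short. C6-H6 is 1.08 Å in the reactant form and 1.26 Å at the transition state. For C6-H6 at the saddle point the guess came to 1.35 Å, 0.09 Å too long. H6-O5 is 1.39 Å in the transition state and 0.98 Å in the product form. The angle C6-H6-O5 measures 171° in the transition state. What of the bonds that stay at the metal? Rh1-N3 is 2.12 Å in the reactant form, 2.13 Å in the transition structure and 2.14 Å in the product form. In the reactant form Rh1-O4 is 2.03 Å, at the transition state 2.07 Å, in the product form 2.14 Å. And the angles at Rh1? The angle O4-Rh1-C6 measures 98° at the saddle point, and the angle N3-Rh1-C6 goes from 79° at the saddle point to 78° in the product form.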